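Reading the substituents off the drawing of `C[N+:4]([C-:3](OC(F)(F)F)[CH:2]=[CH2:8])=[CH2:5]>>C[N:4]1[C:3](OC(F)(F)F)=[CH:2][CH2:8][CH2:5]1`, a trifluoromethoxy group sits on C3 and a methyl group sits on N4, and beyond these two the reacting skeleton carries hydrogen alone. The step drawn here, read from left to right, is a 1,5-electrocyclisation of a C-vinyl azomethine ylide.

I start with the reactant, `[CH2:8]=[CH:2][C-:3](OC(F)(F)F)[N+:4](=[CH2:5])C`, and walk along its chain of five reacting atoms: C5, N4, C3, C2, C8. At one end stands C5, a methylene end, double-bonded to N4, and N4 bears the formal plus charge. N4 is singly bonded to C3, and C3 bears the formal minus charge. C3 has three neighbours: N4, the oxygen of the trifluoromethoxy group, and C2. C2 has one hydrogen and is double-bonded to C8, the other methylene end. The three fluorines all stand on the one carbon attached to that oxygen, two atoms away from C3.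

To reach the product, the two methylene ends of the chain have to meet. C5-C8 forms, a new bond between those ends, so a ring closes. N4-C5 drops to a single bond, and C2-C8 drops to a single bond. C3-C2 rises to a double bond. The bond from C3 to the oxygen and the bond from N4 to the methyl group stay as drawn, so both groups keep their places. Nothing leaves and nothing comes in: the product is an isomer of the reactant.

The product, `C[N:4]1[CH2:5][CH2:8][CH:2]=[C:3]1OC(F)(F)F`, holds a five-membered ring with one nitrogen in it. Going round from the nitrogen, the ring runs N4, C3, C2, C8, C5 and back to N4. Both formal charges are gone from the drawing. N4 is a neutral nitrogen with three single bonds, to the methyl group, to C3 and to C5. C3 carries the trifluoromethoxy group and its double bond to C2, so that group ends up on a ring carbon next to the nitrogen. C2 keeps its one hydrogen. C5 and C8 keep two hydrogens each and now stand side by side in the ring.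

How far a bond has come means the share that it has made of its change in Wiberg bond order between the path's two ends; energies are electronic, at B3LYP-D3(BJ)/def2-SVP, in the gas phase, counted from the minimum at the reactant end of the path. 9.2 kcal/mol is the barrier, -39.8 kcal/mol the reaction energy. The saddle point in numbers: C5-C8 2.48 Å (bond order 0.43). 31%: so far the forming bond has come at the saddle point; over 95 steps of the class, computed alike, the median is 31%, and the middle eight tenths run from 30% to 33%: this step lies at that median. These steps split at their median reaction energy, -40.9 kcal/mol: the more downhill half has its saddle points at a median of 31%, the other half at 32%: within a point of each other: in this class the two halves do not part; this step is of the less downhill half. Beside two other classes computed alike, from the most downhill on, each with its median reaction energy and the median of how far the bonds have come at its saddle points: this step's own class, 95 steps: -40.9 kcal/mol, 31%; 38 steps of the kind a concerted [3,3] rearrangement of an O-allylic thiono compound to the S-allylic thiolo compound: -10.3 kcal/mol, 43%; 218 steps of the kind a [1,5]-sigmatropic shift of a silyl group around a cyclopentadiene ring: +1.8 kcal/mol, 51%. A next step of this step's class has 2 points to allow for around the class's median: eight of ten or more of its steps keep within that.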